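Question: which bonds does this step make, and where does it stand in its class? In the reaction `COc1cccc(-c2cc[c:7]([N:5]=[N+:4]=[N-:3])[n:9]c2)c1>>COc1cccc(-c2cc[c:7]3[n:5][n:4][n:3][n:9]3c2)c1`, the azide group sits on C7 of a pyridine ring, and the ring nitrogen N9 stands right next to C7. As drawn, from left to right, this step is an azide-tetrazole ring closure.

The reactant `COc1cccc(-c2cc[c:7]([N:5]=[N+:4]=[N-:3])[n:9]c2)c1` is a pyridine with two substituents. The azide group is the chain N5, N4, N3, joined to C7 through N5. As drawn, N4 carries a formal positive charge and the terminal atom N3 a formal negative charge. N9 has two ring neighbours, C7 and a ring carbon bearing hydrogen. That carbon is bonded to the ring carbon that carries the second substituent, a phenyl ring with a methoxy group meta to the link.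

The product `COc1cccc(-c2cc[c:7]3[n:5][n:4][n:3][n:9]3c2)c1` is an isomer of the reactant and has two fused rings: a six-membered ring and a tetrazole ring of four nitrogens and one carbon, five atoms in all. The tetrazole ring is made up of C7, N5, N4, N3 and N9, and the bond between C7 and N9 is shared with the six-membered ring. N9-N3 is the new bond: it joins the end of the azide chain to the ring nitrogen and closes the ring. As drawn, no bond is gone. N9 now has three ring neighbours, N3 being the new one. C7-N5, a single bond in the reactant, gains double-bond character in the product. The product is drawn with no formal charges.

The two levels differ in how the energy is computed, not in the structures: the geometries are those of B3LYP-D3(BJ)/def2-SVP; all energies are electronic energies in the gas phase; each reaction energy is taken between the reactant and the product, each at its lowest located minimum. This step's reaction energy is -2.0 kcal/mol at M06-2X/def2-TZVP and -4.5 kcal/mol at ωB97M-V/def2-TZVP; that is a shift of -2.5 kcal/mol. In this class, with 401 steps counted, the median shift is -2.4 kcal/mol, with eight of ten between -2.9 kcal/mol and -2.2 kcal/mol; this step, one of those counted, lies inside that span. As to a further step of the class, the reaction energy at ωB97M-V/def2-TZVP is estimated as the one at M06-2X/def2-TZVP less 2.4 kcal/mol; 0.5 kcal/mol is the margin, that span's farthest reach from its median; it is the shift's spread that the margin measures: how near either level comes to the true value is another matter. On this step: -2.0 kcal/mol less 2.4 kcal/mol gives -4.4 kcal/mol; at ωB97M-V/def2-TZVP the calculation gives -4.5 kcal/mol; the difference, 0.1 kcal/mol, is inside the margin.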